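Which bonds have to be made and broken in `[CH:7]#[N+:6][NH-:3].COC[CH:9]=[CH2:4]>>COC[C@H:9]1[NH:3][N:6]=[CH:7][CH2:4]1`? The step drawn here, read from left to right, is a 1,3-dipolar cycloaddition of a nitrile imine to an alkene. You make two new bonds, C7-C4 and N3-C9. What is lost? Nothing comes apart outright: C4-C9 drops to a single bond, and C7-N6, drawn triple on the left, is a double bond on the right. What are the molecules? You start from the nitrile imine `[CH:7]#[N+:6][NH-:3]`, with the plus charge on N6, the minus charge on N3 and one hydrogen each on C7 and N3. Its partner is the alkene `[CH2:4]=[CH:9]COC`: C4 is a methylene end, and C9 carries one hydrogen and the methoxymethyl group. On the right you have one uncharged molecule, `COC[C@@H:9]1[CH2:4][CH:7]=[N:6][NH:3]1`, with a ring of five atoms. Where does the methoxymethyl group stand now? On C9, a stereocentre in the product, bonded to N3 and to the ring methylene C4.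

By reaction energy is meant the difference between the separate, relaxed molecules of the two sides; only the level of the energy changes: the geometries are those of B3LYP-D3(BJ)/def2-SVP; the energies are electronic, in the gas phase. This step's reaction energy reads -67.9 kcal/mol at M06-2X/def2-TZVP and -70.8 kcal/mol at ωB97M-V/def2-TZVP; that is a shift of -2.9 kcal/mol. In this class, with 323 steps counted, the median shift is -3.4 kcal/mol and eight of ten fall between -4.1 kcal/mol and -2.9 kcal/mol; among those counted, this step lies at the upper end of that span. As to a further step of the class, take 3.4 kcal/mol off the value at M06-2X/def2-TZVP, and the result estimates its reaction energy at ωB97M-V/def2-TZVP, usually to within 0.7 kcal/mol, that span's farthest reach from its median; the margin is on the shift between the two levels alone, not on how accurate either level is. On this step: -67.9 kcal/mol less 3.4 kcal/mol gives -71.3 kcal/mol; the value computed at ωB97M-V/def2-TZVP is -70.8 kcal/mol; 0.5 kcal/mol apart, inside the margin.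

How often such an estimate holds was counted on some computed cases of the class; for further cases it may hold less often.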